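Which bonds change in this step, and how high is its barrier? As drawn in `C/[N:8]=[N+:2](\[C:4](=O)O)[CH-:7]C>>C/[N:8]=[N:2]/[CH:7](C)[C:4](=O)O`, N2 of the reactant carries a formal positive charge, a double bond to N8 and the carboxylic acid group, attached through C4. In this step a carbon-carbon bond forms and a carbon-nitrogen bond breaks; the steps of its class, steps that start from one molecule, taken from a public data set and computed anew, all share this pattern of bonds between the same elements. Membership goes by the changing bonds and by which of them share an atom, not by what else the molecule bears; the largest member has 10 non-hydrogen atoms. C7, next to N2, carries a formal negative charge, one hydrogen and a methyl group, and N8 carries a second methyl group. The molecule as a whole is neutral, with the two opposite formal charges on neighbouring atoms. The C4-N2 bond breaks and the new C7-C4 bond forms, which carries the carboxylic acid group from N2 to its neighbour C7. At the saddle point the reacting atoms C4, N2 and C7 form a three-membered ring, and N8 lies outside it. What is new in the product, an azo compound, is the C7-C4 bond: C7 now bears the carboxylic acid group beside its methyl group and hydrogen, N2 bears C7 and N8 alone, and both atoms are free of formal charge. Counted from the minimum at the reactant end of the path: electronic energies, gas phase, geometries from B3LYP-D3(BJ)/def2-SVP throughout. Between B3LYP/def2-SVP and B3LYP-D3(BJ)/def2-SVP this step's barrier moves by +0.9 kcal/mol: from 22.1 kcal/mol to 23.0 kcal/mol. Among the 155 steps of its class computed alike the median move is +0.3 kcal/mol; between -0.3 kcal/mol and +0.8 kcal/mol lie eight of ten: this step lies over the upper end of that span. A small median move, +0.3 kcal/mol: the allowance is what to mind; take the barrier at B3LYP/def2-SVP of a next step computed alike and add the median of its class; the barrier at B3LYP-D3(BJ)/def2-SVP should lie within 0.6 kcal/mol of that: in the class itself that held for eight of ten or more of the steps. Left as it stands, this step's 22.1 kcal/mol at B3LYP/def2-SVP lies 0.9 kcal/mol from its barrier at B3LYP-D3(BJ)/def2-SVP; once the median is added the distance is 0.6 kcal/mol (the sum: 22.4 kcal/mol): within the allowance; the allowance is the longer of the span's two sides from the median, so a step beyond the end nearer the median can still lie within the allowance. This step is one of the 155 steps counted.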